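An acetyl group sits directly on the carbon of the nitrile oxide, and a carbon bearing a methoxy group, a methyl group and a hydrogen sits directly on the aldehyde carbon of its partner: `CC(=O)[C:2]#[N+:6][O-:9].CO[C@H](C)[CH:8]=[O:7]>>CO[C@H](C)[C@H:8]1[O:9][N:6]=[C:2](C(C)=O)[O:7]1`. The step drawn here, read from left to right, is a 1,3-dipolar cycloaddition of a nitrile oxide to a carbonyl group.

The nitrile oxide, `CC(=O)[C:2]#[N+:6][O-:9]`, is a chain running from the acetyl carbon to C2, from C2 by a triple bond to N6, and from N6 to O9. N6 carries a formal positive charge and O9 a formal negative charge. C2 is bonded to the acetyl carbon and to N6, and to nothing else. The partner, `CO[C@H](C)[CH:8]=[O:7]`, is an aldehyde: C8 is double-bonded to O7 and bears one hydrogen and the side chain. The side-chain carbon attached to C8 is a stereocentre, and it carries the methoxy group, the methyl group and a hydrogen. The acetyl group holds a carbonyl group of its own, and that group stays as drawn; the carbonyl group that reacts is O7-C8.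

Two bonds form. C2-O7 joins the carbon of the nitrile oxide to the aldehyde oxygen, and O9-C8 joins the oxygen of the nitrile oxide to the aldehyde carbon. C2-N6, a triple bond as drawn in the reactant, is a double bond in the product, and O7-C8 drops to a single bond. The formal charges on N6 and O9 are gone. The product, `CO[C@H](C)[C@H:8]1[O:9][N:6]=[C:2](C(C)=O)[O:7]1`, holds a new five-membered ring in which C2 bears the acetyl group and C8 bears its hydrogen and the side chain, with C8 now a stereocentre as well.

Geometries from B3LYP-D3(BJ)/def2-SVP; on them electronic energies in the gas phase, barriers from the separated molecules. From B3LYP-D3(BJ)/def2-SVP to ωB97M-V/def2-TZVP this step's barrier goes from 8.6 kcal/mol to 11.8 kcal/mol: by +3.2 kcal/mol. Of its class 53 steps are computed alike: for them that move has a median of +2.2 kcal/mol, and eight of ten lie between +1.5 kcal/mol and +3.0 kcal/mol: this step lies over the upper end of that span. A next step of this class computed alike: its barrier at B3LYP-D3(BJ)/def2-SVP plus the class's median, give or take 0.8 kcal/mol, is what to expect at ωB97M-V/def2-TZVP: it held in eight of ten or more of these steps. This step's own sum, 10.8 kcal/mol, misses its barrier at ωB97M-V/def2-TZVP by 1.0 kcal/mol: more than the allowance; taken as it is, the barrier at B3LYP-D3(BJ)/def2-SVP misses that at ωB97M-V/def2-TZVP by 3.2 kcal/mol; this step is itself among the 53 steps counted.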